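`FC(F)[C@@:2]12O[C@@H:5]([CH:1]=[CH:3]1)[C:6](C(F)(F)F)=[C:9]2C(F)(F)F`

Notes to self: one change, the group on C2. Here is the difluoromethyl member as drawn: `FC(F)[C@@:2]12O[C@@H:5]([CH:1]=[CH:3]1)[C:6](C(F)(F)F)=[C:9]2C(F)(F)F>>FC(F)[c:2]1o[cH:5][c:6](C(F)(F)F)[c:9]1C(F)(F)F.[CH:3]#[CH:1]`. The reactant is an oxygen-bridged bicycle. C2 and C5 are the bridgeheads, joined through the ring oxygen. C5 carries a hydrogen and C2 carries the group that varies. C9 sits on C2 and C6 sits on C5; these two are doubly bonded and each has a trifluoromethyl group. C3 sits on C2 and C1 sits on C5, and these two are doubly bonded as well. C2-C3 breaks and C5-C1 breaks, C1 and C3 leave as acetylene, and the ring holding C6, C9 and the oxygen ends up as a furan ring. The 3-chlorophenyl member, `FC(F)(F)[C:6]1=[C:9](C(F)(F)F)[C@:2]2(c3cccc(Cl)c3)[CH:3]=[CH:1][C@H:5]1O2`, has that group on C2 in place of difluoromethyl, and the rest is unchanged. That puts the varied group directly on an atom that loses a bond.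

The forecaster reasoned that C2 would go from a tetrahedral bridgehead to a planar ring carbon. It expected the aryl ring to conjugate with the developing furan, with part of that conjugation switched on at the transition state. The forecaster expected the difluoromethyl group to have no pi system to offer and no compensating advantage. The forecaster concluded that the 3-chlorophenyl member would have the lower barrier. It reasoned that the size of the gap would depend on how far the aryl benefit had developed at the transition state, and it expected only part of that benefit there.

Unless something else is named, an energy here is an electronic energy at ωB97M-V/def2-TZVP on geometries from B3LYP-D3(BJ)/def2-SVP in the gas phase, and a barrier is counted from the reactant at its lowest located minimum. On the order of the two members: the blind forecast that the 3-chlorophenyl member would have the lower barrier holds: the barrier in electronic energy above the reactant at its lowest located minimum at ωB97M-V/def2-TZVP//B3LYP-D3(BJ)/def2-SVP in the gas phase for the 3-chlorophenyl member, 39.7 kcal/mol, is lower than that for the difluoromethyl member, 42.2 kcal/mol. The blind forecast of 2.0 kcal/mol for the gap by which the 3-chlorophenyl member would lie below the other, both barriers taken in electronic energy above the reactant at its lowest located minimum at ωB97M-V/def2-TZVP//B3LYP-D3(BJ)/def2-SVP in the gas phase, came out 0.5 kcal/mol too small, which counts as a hit. Going from one member to the other, the barrier in electronic energy above the reactant at its lowest located minimum at ωB97M-V/def2-TZVP//B3LYP-D3(BJ)/def2-SVP in the gas phase of the 3-chlorophenyl member lies 2.5 kcal/mol below that of the difluoromethyl member.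

Now the transition states. By bond order is meant the Wiberg bond order in the IAO basis, at B3LYP-D3(BJ)/def2-SVP. C2-C3 has the varied group at its C2 end. That is the bond to ask about now, along with the overall balance of the two breaking bonds. The two members are about the same in the mean share of their change in bond order that the two breaking bonds have made, the share of its change in bond order that C2-C3 has made and the synchronicity, all at the transition state.

C5-C1 is the other breaking bond, on the bridgehead that carries a hydrogen in both members. The share of its change in bond order that C5-C1 has made at the transition state of the difluoromethyl member, 61%, is larger than that at the transition state of the 3-chlorophenyl member, 55%. Within the difluoromethyl member, at the transition state of the difluoromethyl member, C5-C1 and C2-C3 are about equally far along. As for the place of the saddle point on the path, the transition state is central in both members.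

Both members end as a separate furan and acetylene. The reaction energy in electronic energy between the separate, relaxed molecules of the two sides at ωB97M-V/def2-TZVP//B3LYP-D3(BJ)/def2-SVP in the gas phase for the difluoromethyl member, 18.9 kcal/mol, is higher than that for the 3-chlorophenyl member, 14.5 kcal/mol.

Closing with the second pair of barriers, the barrier in electronic energy above the reactant at its lowest located minimum at B3LYP-D3(BJ)/def2-SVP in the gas phase for the 3-chlorophenyl member, 34.0 kcal/mol, is lower than that for the difluoromethyl member, 37.0 kcal/mol.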